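Which bonds change when `c1(cc(c(C)o1)C(=O)/[CH:9]=[CH:8]/c1ccc(o1)CC)C.[CH:3]1C[CH:4]=[CH:2][CH:7]=1.c1(Nc2ccccc2)c(=O)c(=O)c1Nc1ccccc1>>c1(C([C@H:9]2[C@H:3]3C[C@H:4]([CH:2]=[CH:7]3)[C@@H:8]2c2ccc(o2)CC)=O)cc(oc1C)C.c1ccc(Nc2c(c(c2Nc2ccccc2)=O)=O)cc1` runs, how far have they come at the transition state, and how large is the barrier?

At first sight the forecaster thought the diphenylsquaramide would stay unchanged and would only bind doubly to the ketone oxygen. The forecaster was given the drawings, the bonds that change, the method and the questions, but no number. That binding should draw electron density out of the enone and should raise the positive character at C8. The forecaster reasoned that the ketone would polarise the alkene and make C8 the electrophilic end. C8 should therefore bond strongly to the diene terminus C4 at the saddle point. C9 should build up enolate-like charge, and its bond to C3 should stay well behind. The forecaster expected a clearly asynchronous transition state, and it thought the binding of the diphenylsquaramide would widen that gap. The electron-rich ethylfuryl group on C8 should pull the other way by donating into the enone. The forecaster judged that this donation would stop the step from becoming very asynchronous.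

The forecaster reasoned from a simple enone meeting the cyclopentadiene. The substituent on C8 should cost reactivity, since conjugation between the furan and the enone would be partly lost. The second furan ring should donate into the carbonyl and should weaken its acceptor strength. The forecaster concluded that binding of the diphenylsquaramide would win back part of that cost.

This is a Diels-Alder reaction of an unsaturated carbonyl compound with a squaramide beside it.

In the substrate C8 and C9 carry the alkene, and in the cyclopentadiene the double bonds are C4-C2 and C7-C3. Between the reactants and the product, C8-C4 and C9-C3 form, C8-C9 falls to a single bond, C4-C2 and C7-C3 drop to single bonds, and C2-C7 becomes double. A neural network potential named OrbMol v2 gave the energies and coordinates. The potential approximates ωB97M-V with def2-TZVPD. A small network taught on similar steps at the potential's target DFT level corrected both geometries and energies.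

The computed structure shows a C8-C4 separation of 2.09 Å in the transition state. The forecast of 2.09 Å for C8-C4 is exactly the calculated value. The other new bond appears as C9-C3 measuring 2.33 Å at the saddle point. The forecast of 2.60 Å for C9-C3 is 0.27 Å longer than the calculated value. Side by side, C9-C3 at the saddle point, 2.33 Å, is longer than C8-C4, 2.09 Å. For comparison, the computation finds C8-C4 at 1.57 Å at the product end and C9-C3 measuring 1.58 Å at the product end.

GFN2-xTB provided the bond orders, of Wiberg's kind. The two new bonds carry a C8-C4 bond order of 0.36 at the transition state and a C9-C3 bond order of 0.25. The alkene of the substrate has a C8-C9 bond order of 1.38. The cyclopentadiene ring has a C4-C2 bond order of 1.43, a C2-C7 bond order of 1.40 and a C7-C3 bond order of 1.50.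

Now the energy. Barriers count from the minimum at the start of the path, in gas-phase electronic energy; in that minimum the molecules lie together as one complex. The step has a -20.1 kcal/mol reaction energy, from one end of the path to the other, where the products lie together as one complex. For the height of the transition state the computation shows a barrier that comes to 19.7 kcal/mol. The blind guess of 15.0 kcal/mol for the barrier lies 4.7 kcal/mol under the calculated value. The barrier starts from a single arrangement and conformer of the partners, and a lower one is not ruled out. The drawing leaves out a hydrogen bond from a hydrogen on nitrogen of the diphenylsquaramide to a carbonyl oxygen (two bonds from C9), present at all three points.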